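The question is which bonds change between the named atoms in this reaction, and what each reacting atom bears at its end.

In the reaction as drawn, `CC(=O)c1ccc([Se@:5]([CH2:4][CH3:3])=[O:1])cc1>>[CH2:3]=[CH2:4].CC(=O)c1ccc([Se:5][OH:1])cc1`, selenium Se5 bears three groups: O1, an ethyl group attached through C4, and a six-membered benzene ring. As drawn, from left to right, this step is a selenoxide syn elimination.

The reactant `[CH3:3][CH2:4][Se@:5](=[O:1])c1ccc(C(C)=O)cc1` is one neutral molecule, drawn with no formal charge on any atom, and with a defined configuration at Se5. O1 is joined to Se5 by a double bond and carries nothing else. In the ethyl group, C4 is the methylene carbon attached to Se5, and C3 is the methyl carbon at the end of the chain. H3 is one of the three hydrogens on C3. The named atoms form an open chain in the drawing, running from H3 through C3, C4 and Se5 to O1, with H3 at one end and O1 at the other.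

The benzene ring carries an acetyl group para to Se5. None of the atoms of that group has a label, and none of its bonds changes. The ring also stays attached to Se5.

Two bonds break and one forms. H3-C3 breaks, and C4-Se5 breaks. H3-O1 forms, joining the two ends of the chain. C3-C4 rises to a double bond.

The right side holds two molecules. One is ethene, `[CH2:3]=[CH2:4]`, in which C3 and C4 each bear two hydrogens and share the new double bond. The other is `CC(=O)c1ccc([Se:5][OH:1])cc1`, in which Se5 bears two groups, the ring and O1, with a single bond to O1, and O1 now bears the former H3.

In this class one molecule passes through the saddle point; level, geometries and harmonic frequencies: B3LYP-D3(BJ)/def2-SVP; an ideal gas, 298.15 K, 1 atm; barriers count from the reactant at its lowest located minimum. From electronic to Gibbs free energy a barrier adds three changes: zero-point energy, thermal enthalpy, and entropy times minus the temperature. This reaction's barrier: 18.6 kcal/mol in electronic energy, 15.4 kcal/mol in free energy; the correction is -3.2 kcal/mol. In the 69 reactions counted for this class the median correction is -3.6 kcal/mol, four in five from -4.3 kcal/mol to -3.0 kcal/mol; here it lies inside that range. For a further reaction of the class: its electronic barrier less 3.6 kcal/mol, margin 0.7 kcal/mol: enough in at least four of five counted reactions. 18.6 kcal/mol less 3.6 kcal/mol leaves 15.0 kcal/mol; computed: 15.4 kcal/mol; the gap, 0.4 kcal/mol, lies inside the margin. On the same geometries the more reliable ωB97M-V/def2-TZVP gives this step an electronic barrier of 26.4 kcal/mol.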